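`C[N+:3](=[CH2:1])[N-:5]C(=O)C(F)(F)F.FC(F)(F)C[C:2]#[CH:4]>>C[N:3]1[CH2:1][CH:4]=[C:2](CC(F)(F)F)[N:5]1C(=O)C(F)(F)F`

`C[N+:3](=[CH2:1])[N-:5]C(=O)C(F)(F)F.c1coc(C[C:2]#[CH:4])n1>>C[N:3]1[CH2:1][CH:4]=[C:2](Cc2ncco2)[N:5]1C(=O)C(F)(F)F`

As drawn, from left to right, either reaction is a 1,3-dipolar cycloaddition of an azomethine imine to an alkyne.

The single change between the two structures lies in the alkyne: a methylene carbon on C2 bears a trifluoromethyl group in the trifluoromethyl member and an oxazol-2-yl group, attached through its ring carbon between nitrogen and oxygen, in the oxazol-2-yl member. The azomethine imine is the same molecule in both reactions. Its central atom N3 carries a methyl group and a positive formal charge; it is double-bonded to the methylene carbon C1 and singly bonded to N5, which carries a negative formal charge and a trifluoroacetyl group. Each alkyne is terminal, with the hydrogen on C4.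

In both members, two bonds form: C1-C4 and N5-C2. No bond breaks as drawn. C1-N3 drops to a single bond, and C4-C2 is a triple bond in the alkyne and a double bond in the product.

The changed group stands on no atom that forms a bond but on a neighbour of one: the methylene carbon lies between it and C2.

Each product is a neutral five-membered ring holding two adjacent nitrogen atoms and three carbon atoms. In it, N3 keeps its methyl group, N5 keeps its trifluoroacetyl group, and C2 bears the methylene carbon with the changed group.

For either member a barrier is the height above the separated molecules; gaps of 1.0 kcal/mol or less are left uncalled; the barriers are given in electronic energy, all of them at B3LYP-D3(BJ)/def2-SVP; each structure is the one optimised in the gas phase, with the solvent model added by a single-point calculation.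

The trifluoromethyl member's barrier stands at 7.8 kcal/mol and the oxazol-2-yl member's at 5.3 kcal/mol in the gas phase: the two lie 2.5 kcal/mol apart, and the oxazol-2-yl member has the lower barrier.

For the trifluoromethyl member the barrier in a conductor-like polarizable continuum model of toluene is 9.9 kcal/mol, for the oxazol-2-yl member it is 7.9 kcal/mol: the oxazol-2-yl member has the lower barrier, by 2.0 kcal/mol.

From the gas phase to the conductor-like model of toluene the trifluoromethyl member's barrier moves by +2.1 kcal/mol and the oxazol-2-yl member's by +2.6 kcal/mol; the oxazol-2-yl member's barrier less the trifluoromethyl member's makes a gap of -2.5 kcal/mol before the change and of -2.0 kcal/mol after, a move of 0.5 kcal/mol.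

Among 150 counted pairs that 171 reactions of the class form, a gap moves by 0.3 kcal/mol in the median where a barrier moves by 1.8 kcal/mol (sizes alone), and by 0.7 kcal/mol or less in eight pairs of ten; of the 104 pairs with a called gap in the gas phase the order is the same in the conductor-like model of toluene for 92, the other way round for none and too close to call for 12; this pair is among those counted.

With a further pair of the class in view, the gap in the conductor-like model of toluene is estimated as the gap in the gas phase, plus or minus 0.7 kcal/mol in eight cases of ten; a barrier by itself moves by 1.8 kcal/mol in the median, at least twice as far as a gap (0.3 kcal/mol); these numbers leave aside how near the continuum model comes to the truth.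

The gap of this pair moves by 0.5 kcal/mol, which lies within the 0.7 kcal/mol that covers eight cases of ten; the order of the two holds, with the oxazol-2-yl member the lower in the gas phase as in the conductor-like model of toluene.

How often such an estimate holds was counted on some computed cases of the class; for further cases it may hold less often.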